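Two bonds have to be made in `Cl[C:3]#[N+:1][N-:6]c1ccccc1.C[C:9](CC(F)(F)F)=[O:4]>>C[C@:9]1(CC(F)(F)F)[N:6](c2ccccc2)[N:1]=[C:3](Cl)[O:4]1`: C3-O4 and N6-C9. The step drawn here, read from left to right, is a 1,3-dipolar cycloaddition of a nitrile imine to a carbonyl group. Of the bonds already present, O4-C9 drops to a single bond, and C3-N1, triple on the left, is double on the right; none of them has to be broken outright. The three-atom chain runs C3, N1, N6. C3 bears a chlorine atom, N6 bears a phenyl ring, and the formal charges stand on N1, positive, and on N6, negative. The partner is a carbonyl compound in which C9 bears a methyl group and a methylene group that carries a trifluoromethyl group, and O4 is the carbonyl oxygen. The new bonds join the two ends of the chain to the two atoms of the carbonyl group: C3 goes to O4, and N6 goes to C9. On the right of the arrow, C3, O4, C9, N6 and N1 make up a five-membered ring. The chlorine atom stays on C3, the phenyl ring stays on N6, and C9 has become a stereocentre that carries the methyl group, the methylene group, O4 and N6. Both formal charges of the left-hand structure are gone from the drawing of the ring.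

Three questions arise from these structures: the place of the transition state, its height, and the state of the forming bonds there. For the numbers that answer them, what follows is electronic energy at B3LYP-D3(BJ)/def2-SVP in the gas phase, with each barrier counted from the complex of the two partners, wherever nothing else is named. Throughout, the charges are IAO charges and the bond orders are of Wiberg's kind, in the IAO basis. Along the path the bonds change in one stage.

Where on the path does the transition state lie? The transition state is reached at 40% of the stretch of the path in which the bonds change. The atoms to look at there are C3 and O4, N6 and C9: 40% of the way along the stretch of the path in which the bonds change, the electronic energy at B3LYP-D3(BJ)/def2-SVP in the gas phase lies 8.0 kcal/mol above the complex of the two partners; C3-O4 measures 2.05 Å (bond order 0.25), N6-C9 measures 2.26 Å (0.25). How high is the barrier of the step? The calculation gives an 8.0 kcal/mol barrier above the complex of the two partners, in electronic energy at B3LYP-D3(BJ)/def2-SVP in the gas phase. Beside it stands a 9.1 kcal/mol barrier above the complex of the two partners, in electronic energy at ωB97M-V/def2-TZVP//B3LYP-D3(BJ)/def2-SVP in the gas phase. How far have C3-O4 and N6-C9 come at the transition state? At the transition state the two forming bonds stand, on average, at 25% of their change in bond order; under 40% counts as early and over 60% as late, so it is early; the per cent of the stretch measures something else, the place on the way.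

The same two bonds are the ones to read at the next point, C3-O4 and N6-C9: 96% of the way along the stretch of the path in which the bonds change, the electronic energy at B3LYP-D3(BJ)/def2-SVP in the gas phase lies 31.3 kcal/mol below the complex of the two partners; C3-O4 measures 1.39 Å (bond order 0.99), N6-C9 measures 1.66 Å (0.85). The path goes on beyond the point at 96% of that stretch: the energy there is still 12.1 kcal/mol above the minimum at the product end of the path. The calculation gives a -43.4 kcal/mol reaction energy between the minima at the two ends of the path, in electronic energy at B3LYP-D3(BJ)/def2-SVP in the gas phase.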